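`[CH2:3]=[CH2:5].C[O:8][C:9](N)(OO)[OH:6]`

The question is how high the barrier is, and what the transition state looks like, when the hydrogen H6 and the methoxy oxygen O8 of one molecule add across the double bond of ethylene while C9 of that molecule becomes a carbonyl carbon.

The forecaster pictured a concerted group transfer across the double bond, with C9 collapsing into a carbonyl. It reasoned that the amino group on C9 would donate into the developing carbonyl and help expel O8. It thought that the peroxy group would pull mildly the other way. It argued that ethylene would offer no help because nothing would polarise C3 or C5. The forecaster judged that both the transfer to C3 and the attack of O8 on C5 would have to be forced through a neutral, covalent transition state. That plain double bond was expected to set the height of the barrier. The forecaster reasoned that the gain of a carbonyl and a new carbon-hydrogen bond would keep the transition state from being very late. It expected moderate asynchrony, with the proton transfer somewhat advanced and the breaking carbon-oxygen bond stretched beyond its resting length. The forecaster concluded that the transition state would be central.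

Now to the answer, starting from the drawn structures: partner A is `C[O:8][C:9](N)([OH:6])OO`, which bears H6, O6, O8 and C9, and partner B is `[CH2:3]=[CH2:5]`, which bears C3 and C5. The bonds C3-H6 and C5-O8 form, and H6-O6 and O8-C9 break. C9-O6 rises to a double bond and C5-C3 drops to a single bond. The six atoms C3, C5, O8, C9, O6 and H6 make up the ring of the transition state. The path runs in one stage.

The energies need a common footing: the level is M06-2X/def2-TZVP//B3LYP-D3(BJ)/def2-SVP in the gas phase and the energies are given in electronic energy, unless something else is named; a barrier is counted from the complex of the two partners. Among the frontier orbitals, the gap from the HOMO of partner B to the LUMO of partner A at B3LYP-D3(BJ)/def2-SVP, 8.2 eV, is larger than the gap from the HOMO of partner A to the LUMO of partner B at B3LYP-D3(BJ)/def2-SVP, 7.5 eV. The climb from the separated molecules comes out as a 36.5 kcal/mol barrier in electronic energy above the separated molecules at B3LYP-D3(BJ)/def2-SVP in the gas phase. For the figure that answers the question, the calculation gives a 47.8 kcal/mol barrier in electronic energy above the complex of the two partners at M06-2X/def2-TZVP//B3LYP-D3(BJ)/def2-SVP in the gas phase. The blind forecast of 44.0 kcal/mol for the barrier in electronic energy above the complex of the two partners at M06-2X/def2-TZVP//B3LYP-D3(BJ)/def2-SVP in the gas phase was 3.8 kcal/mol too low. Turning to the shapes of the two molecules, the electronic distortion energy of partner A at B3LYP-D3(BJ)/def2-SVP in the gas phase, 52.2 kcal/mol, is larger than that of partner B, 14.4 kcal/mol. Once distorted, the partners meet with an electronic interaction energy of -30.2 kcal/mol between the two distorted partners at the transition state at B3LYP-D3(BJ)/def2-SVP in the gas phase. Over the whole step there is a reaction energy in electronic energy between the minima at the two ends of the path at M06-2X/def2-TZVP//B3LYP-D3(BJ)/def2-SVP in the gas phase that comes to -25.0 kcal/mol.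

Next comes the geometry of the ring. Around it, the optimised structure has H6-O6 at 1.34 Å at the transition state and C5-O8 at 1.94 Å. The carbon that receives H6 comes next, with C3-H6 at 1.10 Å at the product end of the path and C3-H6 at 1.29 Å at the transition state. The forecast of 1.40 Å for C3-H6 was 0.11 Å too long. At the carbon that gives up O8, the path covers O8-C9 at 1.39 Å at the reactant end of the path and O8-C9 at 1.54 Å at the transition state. The forecast of 1.95 Å for O8-C9 was 0.41 Å too long.

How far has each bond come? By bond order is meant the Wiberg bond order in the IAO basis, by charge the IAO charge, at B3LYP-D3(BJ)/def2-SVP. On the hydrogen side, H6-O6 has made 59% of its change in bond order at the transition state, and C3-H6 has made 53% of its change in bond order. On the oxygen side, C5-O8 has made 42% of its change in bond order, and O8-C9 has made 27% of its change in bond order. Charge moves between the molecules as well: partner A has taken up 0.11 e of charge at the transition state, and partner B has given up 0.11 e of charge at the transition state. On average the four forming and breaking bonds stand at 45% of their change in bond order at the transition state. The blind forecast that the transition state would be central holds: this is a central transition state.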